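The question is how high the barrier of this step is, and which numbers can be quoted for one and the same saddle point.

In `FC(F)(F)/[CH:3]=[CH:9]/[C+](Cl)[CH:6]=[CH2:5]>>FC(F)(F)[C@@H:3]1[CH2:5][CH+:6]C(Cl)=[CH:9]1`, the trifluoromethyl group sits on C3, at one end of a chain of five carbons, and the other end, C5, is a methylene end with no substituent. C3 is double-bonded to C9, and C5 is double-bonded to C6. Between C9 and C6 stands the carbon that bears the chlorine and, as drawn, the formal positive charge. The chlorine therefore sits next to C9 and C6, on neither of the two atoms that are joined. The drawn change is this: C5-C3 forms, C5-C6 drops to a single bond, and C9-C3 drops to a single bond. In the product the formal positive charge stands on C6, and the chlorine stays on its carbon, which is double-bonded to C9. C3 carries a hydrogen and the trifluoromethyl group as well as its two ring bonds. The product `FC(F)(F)[C@H]1C=C(Cl)[CH+]C1` holds a five-membered ring.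

As drawn, from left to right, this step is a 4 pi electrocyclic ring closure of a pentadienyl cation.

Four things remain open. How high does the saddle point stand above the reactant? How far does that figure move when the same geometries go to other levels? What do continuum media do to it? And where does the path end?

What follows is electronic energy at ωB97M-V/def2-TZVP on geometries from B3LYP-D3(BJ)/def2-SVP in the gas phase wherever nothing else is named, with each barrier counted from the reactant at its lowest located minimum. The calculation gives the step a 12.7 kcal/mol barrier in electronic energy above the reactant at its lowest located minimum at ωB97M-V/def2-TZVP//B3LYP-D3(BJ)/def2-SVP in the gas phase.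

The next part of the answer is the level of theory, with one saddle point throughout and only the energy method varied. In the calculation, keeping the structures of the saddle point and of the minima on both sides as B3LYP-D3(BJ)/def2-SVP gave them, the barrier in electronic energy above the reactant at its lowest located minimum in the gas phase is 15.9 kcal/mol at B3LYP-D3(BJ)/def2-SVP, 13.4 kcal/mol at M06-2X/6-311+G(d,p), 13.5 kcal/mol at ωB97X-D/6-311+G(d,p) and 12.7 kcal/mol at ωB97M-V/def2-TZVP. Each of these levels can also be set against the level that produced the geometries. Going from B3LYP-D3(BJ)/def2-SVP to M06-2X/6-311+G(d,p)//B3LYP-D3(BJ)/def2-SVP, in electronic energy in the gas phase, lowers the barrier, counted from the reactant at its lowest located minimum, by 2.5 kcal/mol. In the same comparison, going from B3LYP-D3(BJ)/def2-SVP to ωB97X-D/6-311+G(d,p)//B3LYP-D3(BJ)/def2-SVP, in electronic energy in the gas phase, lowers the barrier, counted from the reactant at its lowest located minimum, by 2.4 kcal/mol.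

The media come last: two solvents appear, each with two continuum models. For the first solvent, going from the gas phase to a conductor-like polarizable continuum model of toluene at B3LYP-D3(BJ)/def2-SVP, in electronic energy, lowers the barrier, counted from the reactant at its lowest located minimum, by 1.9 kcal/mol. With its second model, going from the gas phase to the SMD (solvation model based on density) continuum model of toluene at B3LYP-D3(BJ)/def2-SVP, in electronic energy, lowers the barrier, counted from the reactant at its lowest located minimum, by 2.6 kcal/mol. For the second solvent, going from the gas phase to a conductor-like polarizable continuum model of acetonitrile at B3LYP-D3(BJ)/def2-SVP, in electronic energy, lowers the barrier, counted from the reactant at its lowest located minimum, by 3.3 kcal/mol. With its second model, going from the gas phase to the SMD (solvation model based on density) continuum model of acetonitrile at B3LYP-D3(BJ)/def2-SVP, in electronic energy, lowers the barrier, counted from the reactant at its lowest located minimum, by 5.2 kcal/mol.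

Where does the step lead? The step shows a -13.7 kcal/mol reaction energy in electronic energy between the minima at the two ends of the path at B3LYP-D3(BJ)/def2-SVP in the gas phase. The path also has a -17.9 kcal/mol reaction energy in electronic energy between the minima at the two ends of the path at ωB97M-V/def2-TZVP//B3LYP-D3(BJ)/def2-SVP in the gas phase.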